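A: Start from the drawings. The hydroxy member is `C/[N:7]=[C:3](/O)[C:8](O)=[C:6](C)C`, the hydrogen member `C/[N:7]=[CH:3]\[C:8](O)=[C:6](C)C`. In each, N7 carries a methyl group, C6 carries two methyl groups, and C8 carries a hydroxy group.

B: And the one change?

A: It sits on C3, the carbon drawn with a double bond to N7. C3 takes no new partner. The new bond is C6-N7, which closes a ring of four atoms, as in `C/[N:7]=[C:3](/O)[C:8](O)=[C:6](C)C>>C[N:7]1[C:6](C)(C)[C:8](O)=[C:3]1O`.

B: What would one expect from a group at that interior position?

A: The forecaster reasoned that such a group would act only through the open and closed forms. It thought that the oxygen lone pair on C3 would push into the double bond to nitrogen and stabilise the open reactant. In the ring, the forecaster argued, oxygen and nitrogen would compete as two donors on one carbon, so that the closed form and the transition state should profit little. The forecaster concluded that the hydroxy member would start from a well further below its transition state, and that the hydrogen member would have the lower barrier.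

B: Conventions before any energy, please.

A: For the energies, what follows is electronic energy at ωB97M-V/def2-TZVP on geometries from B3LYP-D3(BJ)/def2-SVP in the gas phase wherever nothing else is named, with each barrier counted from the minimum at the reactant end of the path. On which member comes out below, the blind forecast that the hydrogen member would have the lower barrier holds: the barrier in electronic energy above the minimum at the reactant end of the path at ωB97M-V/def2-TZVP//B3LYP-D3(BJ)/def2-SVP in the gas phase for the hydrogen member, 59.4 kcal/mol, is lower than that for the hydroxy member, 62.2 kcal/mol.

B: And the size of the difference?

A: In the calculation, the barrier in electronic energy above the minimum at the reactant end of the path at ωB97M-V/def2-TZVP//B3LYP-D3(BJ)/def2-SVP in the gas phase of the hydroxy member lies 2.8 kcal/mol above that of the hydrogen member. As to the gap, the blind forecast of 2.0 kcal/mol for the gap by which the hydrogen member would lie below the other, both barriers taken in electronic energy above the minimum at the reactant end of the path at ωB97M-V/def2-TZVP//B3LYP-D3(BJ)/def2-SVP in the gas phase, came out 0.8 kcal/mol too small, which counts as a hit.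

B: Where does each step end?

A: At the product minima, the reaction energy in electronic energy between the minima at the two ends of the path at ωB97M-V/def2-TZVP//B3LYP-D3(BJ)/def2-SVP in the gas phase for the hydrogen member, 15.1 kcal/mol, is lower than that for the hydroxy member, 24.2 kcal/mol.

B: And the saddle point's place on the path?

A: There the computed finding is that the transition state is central in both members.

B: Then the two atoms that join. Which scheme?

A: For these, the charges are IAO charges and the bond orders are of Wiberg's kind, in the IAO basis, at B3LYP-D3(BJ)/def2-SVP. At the carbon end, the charge on C6 at the transition state of the hydroxy member, 0.10 e, is more positive than that at the transition state of the hydrogen member, 0.05 e. At the nitrogen end, the charge on N7 at the transition state of the hydroxy member, -0.36 e, is more negative than that at the transition state of the hydrogen member, -0.28 e.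

B: Does the charge on N7 go along with the barrier here?

A: In this pair the lower barrier in electronic energy above the minimum at the reactant end of the path at ωB97M-V/def2-TZVP//B3LYP-D3(BJ)/def2-SVP in the gas phase goes with the less negative charge on N7 at the transition state.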